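The question is which bonds change, between which labelled atoms, in the step `CC(=O)[C:9]#[N+:7][O-:6].CC(C)(C)[C:1]#[CH:5]>>CC(=O)[c:9]1[n:7][o:6][cH:5][c:1]1C(C)(C)C`, and how high its barrier is. On the left, an acetyl group sits on C9, the carbon at one end of the chain of C9, N7 and O6; C9 is triple-bonded to N7, which carries a formal plus charge, and N7 is single-bonded to O6, which carries a formal minus charge. The second molecule is a terminal alkyne: a tert-butyl group sits on C1, one hydrogen sits on C5, and a triple bond joins C1 to C5. The step drawn here, read from left to right, is a 1,3-dipolar cycloaddition of a nitrile oxide to an alkyne.

The two ends of the chain, C9 and O6, each take one carbon of the alkyne, and two bonds form in the same step. C9-C1 forms between the carbon that bears the acetyl group and the carbon that bears the tert-butyl group. O6-C5 forms between the oxygen and the carbon that bears the hydrogen. C9-N7, a triple bond as drawn, drops to a double bond. C1-C5, also a triple bond as drawn, drops to a double bond. At the saddle point the reacting atoms C9, C1, C5, O6 and N7 form a ring of five atoms. The acetyl group and the tert-butyl group hold no reacting atom and keep all their own bonds. Each reactant enters once, and no atom leaves. The product is a single neutral molecule with one new ring; the formal charges on N7 and O6 are gone, and the acetyl and tert-butyl groups stand on the adjacent ring atoms C9 and C1.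

Both barriers count from the separated molecules, at B3LYP-D3(BJ)/def2-SVP, with geometries and harmonic frequencies of that level, as ideal gases at 298.15 K and 1 atm each; in this class two molecules meet at the saddle point. A Gibbs free energy of activation adds to the electronic barrier the changes in zero-point energy, thermal enthalpy and, times minus the temperature, entropy. A correction of +13.5 kcal/mol leads from 9.8 kcal/mol in electronic energy to 23.3 kcal/mol in free energy. The entropy term alone comes to +13.1 kcal/mol: at the saddle point two molecules move as one unit, and free motion has turned into vibration. In the 118 reactions counted for this class the median correction is +13.4 kcal/mol, four in five from +11.8 kcal/mol to +15.2 kcal/mol; here it lies inside that range. What to try on a further reaction of the class: add 13.4 kcal/mol, allow a margin of 1.8 kcal/mol; at least four cases in five stayed inside that. Here: 23.2 kcal/mol by the sum, 23.3 kcal/mol by the calculation: 0.1 kcal/mol apart, inside the margin.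

How often such an estimate holds was counted on some computed cases of the class; for further cases it may hold less often.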